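`Cl[C:1]1=[CH:2][CH:6]=[CH:8]C1.O=[N+]([O-])[C:7]#[C:9]C(F)(F)F`

One group changes between these two reactions, the group on C1 of the diene: chlorine in `ClC1=CC=CC1`, methyl in `CC1=CC=CC1`. Everything else stays put. Both dienes meet the alkyne `O=[N+]([O-])[C:7]#[C:9]C(F)(F)F`, which carries a nitro group on C7 and a trifluoromethyl group on C9. The chloro reaction as drawn is `Cl[C:1]1=[CH:2][CH:6]=[CH:8]C1.O=[N+]([O-])[C:7]#[C:9]C(F)(F)F>>O=[N+]([O-])[C:7]1=[C:9](C(F)(F)F)[C@:1]2(Cl)C[C@H:8]1[CH:6]=[CH:2]2`. Reading the drawing, two bonds form, C1-C9 and C8-C7, and the ring carbon between C1 and C8 ends up as a methylene bridge. C1-C2 and C6-C8 drop to single bonds, C7-C9 drops from a triple to a double bond, and C2-C6 rises to a double bond. The varied group therefore sits directly on an atom that gains a bond, while C8, the other end of the diene, carries no such group.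

What does this one swap do to the barrier? Does the new bond at C1 look any different at the transition state? Does the bond at the other end of the diene respond?

Energies come in here, and unless the sentence names something else, read every energy as electronic energy at ωB97M-V/def2-TZVP on geometries from B3LYP-D3(BJ)/def2-SVP in the gas phase and every barrier as measured from the separated molecules. In the calculation, going from the methyl member to the chloro member raises the barrier in electronic energy above the separated molecules at ωB97M-V/def2-TZVP//B3LYP-D3(BJ)/def2-SVP in the gas phase by 3.2 kcal/mol, from 2.4 kcal/mol to 5.6 kcal/mol.

Now for the two transition states, where the reacting atoms form a ring of six atoms in each member. By bond order is meant the Wiberg bond order in the IAO basis, at B3LYP-D3(BJ)/def2-SVP. The group stands on C1. The bond to ask about is C1-C9. The two members are about the same in the C1-C9 distance, the share of its change in bond order that C1-C9 has made and the share of its change in bond order that C8-C7 has made, all at the transition state.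

Then comes C8-C7, at the other end of the diene. How long is that bond in each structure? C8-C7 at the transition state of the chloro member, 2.22 Å, is shorter than that bond at the transition state of the methyl member, 2.27 Å.

Within each optimised structure, the two new bonds can be set side by side. For the methyl member, C1-C9 at the transition state of the methyl member, 2.46 Å, is longer than C8-C7, 2.27 Å. Turning to the chloro member, C1-C9 at the transition state of the chloro member, 2.46 Å, is longer than C8-C7, 2.22 Å.

And where on the path do these structures stand? Here the transition state is early in both members.

Where does the step end for each diene? The reaction energy in electronic energy between the separate, relaxed molecules of the two sides at ωB97M-V/def2-TZVP//B3LYP-D3(BJ)/def2-SVP in the gas phase for the chloro member, -56.3 kcal/mol, is higher than that for the methyl member, -58.8 kcal/mol.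

Last comes the barrier pair from the geometry optimisation itself, where the barrier in electronic energy above the separated molecules at B3LYP-D3(BJ)/def2-SVP in the gas phase for the chloro member, 0.3 kcal/mol, is higher than that for the methyl member, -3.1 kcal/mol.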